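How high is the barrier of the step `CCC(=O)[C:4]1=[CH:1][CH2:5][S:2](=O)(=O)[CH2:10][CH:6]=[C:8]1C>>CCC(=O)/[C:4]([CH:1]=[CH2:5])=[C:8](\C)[CH:6]=[CH2:10].O=[S:2]=O`, and how does that number depend on the starting point of the count, the level and the medium?

The reacting atoms sit in a seven-membered ring that holds one sulfur, S2, with two oxygens on it. S2 is bonded to the methylene carbons C5 and C10. C5 is attached to C1, which is double-bonded to C4, and C10 is attached to C6, which is double-bonded to C8. C4 carries the propanoyl group, a ketone, and C8 carries a methyl group, and these two carbons are joined by a single bond in the ring. Reading across to the products, C5-S2 and C10-S2 break and sulfur leaves with its oxygens. C5-C1, C6-C10 and C4-C8 each rise to a double bond, while C1-C4 and C8-C6 each drop to a single bond.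

As drawn, from left to right, this step is a cheletropic loss of sulfur dioxide from a 2,7-dihydrothiepine 1,1-dioxide to a hexa-1,3,5-triene whose middle double bond is cis along the chain.

In the triene that forms, the chain runs cis through the middle double bond, so the two other groups on that bond, one of them a methyl group, stand cis to each other; whether the bond is labelled E or Z depends only on the priority ranks of its groups.

The forecaster reasoned that the two methylene ends could rotate apart easily. It expected the transition state to be reached comparatively easily. The forecaster assumed that the ketone and the methyl group would change the barrier only slightly. The forecaster reasoned that the carbon-sulfur bonds would be traded for carbon-carbon pi bonds and the relaxation of sulfur dioxide. It expected the products to lie above the reactant in electronic energy.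

For the numbers, the level is ωB97M-V/def2-TZVP//B3LYP-D3(BJ)/def2-SVP in the gas phase and the energies are given in electronic energy, unless something else is named; a barrier is counted from the reactant at its lowest located minimum. On this footing the calculation gives a barrier in electronic energy above the reactant at its lowest located minimum at ωB97M-V/def2-TZVP//B3LYP-D3(BJ)/def2-SVP in the gas phase that comes to 41.4 kcal/mol. On the height of the climb, the blind forecast of 25.0 kcal/mol for the barrier in electronic energy above the reactant at its lowest located minimum at ωB97M-V/def2-TZVP//B3LYP-D3(BJ)/def2-SVP in the gas phase lies 16.4 kcal/mol under the calculated value.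

The minimum at the reactant end of the path is a starting point of its own, and counted from it the step has a barrier in electronic energy above the minimum at the reactant end of the path at ωB97M-V/def2-TZVP//B3LYP-D3(BJ)/def2-SVP in the gas phase that comes to 40.4 kcal/mol.

Now the level of theory. Keeping the structures of the saddle point and of the minima on both sides as B3LYP-D3(BJ)/def2-SVP gave them, the barrier in electronic energy above the reactant at its lowest located minimum in the gas phase is 24.3 kcal/mol at B3LYP-D3(BJ)/def2-SVP, 25.4 kcal/mol at B3LYP/6-31G(d), 26.6 kcal/mol at B3LYP-D3(BJ)/6-31G(d), 36.7 kcal/mol at M06-2X/6-31G(d) and 41.4 kcal/mol at ωB97M-V/def2-TZVP. Against the geometry's own level, the shifts come one at a time. For the smallest basis of the plain functional, in electronic energy in the gas phase, the change from B3LYP-D3(BJ)/def2-SVP to B3LYP/6-31G(d)//B3LYP-D3(BJ)/def2-SVP raises the barrier, counted from the reactant at its lowest located minimum, by 1.1 kcal/mol. The same basis with the dispersion term comes next: in electronic energy in the gas phase, the change from B3LYP-D3(BJ)/def2-SVP to B3LYP-D3(BJ)/6-31G(d)//B3LYP-D3(BJ)/def2-SVP raises the barrier, counted from the reactant at its lowest located minimum, by 2.3 kcal/mol. The third functional completes the comparison: in electronic energy in the gas phase, the change from B3LYP-D3(BJ)/def2-SVP to M06-2X/6-31G(d)//B3LYP-D3(BJ)/def2-SVP raises the barrier, counted from the reactant at its lowest located minimum, by 12.4 kcal/mol.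

Continuum solvent comes last. Going from the gas phase to a conductor-like polarizable continuum model of acetonitrile at B3LYP-D3(BJ)/def2-SVP, in electronic energy, raises the barrier, counted from the reactant at its lowest located minimum, by 1.4 kcal/mol. The second model of that solvent stands beside it: going from the gas phase to the SMD (solvation model based on density) continuum model of acetonitrile at B3LYP-D3(BJ)/def2-SVP, in electronic energy, raises the barrier, counted from the reactant at its lowest located minimum, by 1.4 kcal/mol. The other solvent gets the same two treatments. Going from the gas phase to a conductor-like polarizable continuum model of toluene at B3LYP-D3(BJ)/def2-SVP, in electronic energy, moves the barrier, counted from the reactant at its lowest located minimum, by 0.8 kcal/mol, which counts as about the same, and going from the gas phase to the SMD (solvation model based on density) continuum model of toluene at B3LYP-D3(BJ)/def2-SVP, in electronic energy, moves the barrier, counted from the reactant at its lowest located minimum, by 0.5 kcal/mol, which counts as about the same.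

That leaves where the step leads. The step closes with a 25.4 kcal/mol reaction energy in electronic energy between the minima at the two ends of the path at ωB97M-V/def2-TZVP//B3LYP-D3(BJ)/def2-SVP in the gas phase. The separated molecules show a 24.6 kcal/mol reaction energy in electronic energy between the separate, relaxed molecules of the two sides at ωB97M-V/def2-TZVP//B3LYP-D3(BJ)/def2-SVP in the gas phase. The geometry's own level has a 16.3 kcal/mol reaction energy in electronic energy between the minima at the two ends of the path at B3LYP-D3(BJ)/def2-SVP in the gas phase. The blind forecast of 8.0 kcal/mol for the reaction energy in electronic energy between the separate, relaxed molecules of the two sides at ωB97M-V/def2-TZVP//B3LYP-D3(BJ)/def2-SVP in the gas phase lies 16.6 kcal/mol under the calculated value.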